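What is each labelled atom in its molecule, taken strictly as drawn? `C/[CH:2]=[C:12](C)/[C:8](N)=[N:3]/N>>C[C@@H:2]1[N:3](N)[C:8](N)=[C:12]1C` is the first reaction. In its reactant C2 is an alkene carbon that carries one hydrogen and a methyl group. C12 is the other alkene carbon; it carries a methyl group of its own and is joined by a single bond to C8. C8 bears an amino group and is double-bonded to N3. N3 is an imine nitrogen with an amino group on it, which gives the chain a nitrogen-nitrogen single bond at that end. The four named atoms thus make an open chain of two double bonds with one single bond between them.

What has to change for the product to come out of this chain? C2-N3 forms, and this new bond joins the two ends of the chain. C12-C2 drops to a single bond. C8-C12 rises to a double bond. C8-N3 drops to a single bond. Nothing is cut in the drawing, and every substituent stays on the atom that bore it. The product holds a ring of four atoms, three carbons and one nitrogen. In the product C2 is a saturated stereocentre that carries its hydrogen, its methyl group and N3. N3 has three single bonds there, to C2, to C8 and to its amino group. At the saddle point the reacting atoms form a ring of four atoms.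

And what are the named atoms of the other molecule? `N[C:11](/[N:5]=[CH:9]/N)=[C:6](\N)O>>N/[C:11](=[N:5]/[C-:9]=[NH2+])[CH:6](N)O` is the second reaction. In its reactant C11 and C6 are the two carbons of an alkene. C6 bears an amino group and a hydroxyl group. C11 bears an amino group and N5. N5 is an imine nitrogen, single-bonded to C11 and double-bonded to C9. C9 bears an amino group and the hydrogen H9.

Which bonds change here? C9-H9 breaks and C6-H9 forms: the hydrogen leaves one carbon of the chain and arrives at another. C6-C11 drops to a single bond. C11-N5 rises to a double bond. C9-N5 drops to a single bond. In the product C6 is a saturated carbon with four partners: the amino group, the hydroxyl group, the former H9 and C11. C9 has no hydrogen there; it is drawn with a negative formal charge and a double bond to the nitrogen of its former amino group, and that nitrogen bears the positive formal charge. The chain stays open on both sides of the arrow.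

Where are the two alike, and where do they part? Both reactants are open chains with a carbon-carbon double bond and a carbon-nitrogen double bond one single bond apart, both carry amino groups, and in both the double bonds shift along the chain. The differences are many. The first reaction closes a ring, while the second keeps its chain. The first molecule has two methyl groups and a nitrogen-nitrogen bond and holds no oxygen; the second has a hydroxyl group and holds no methyl group. The first product is drawn free of formal charges, the second with two of them. Which of these points does the comparison take up? Read off the bond changes, one or more of the bonds that form or break in the second reaction end at a hydrogen atom, in the first reaction none does; both start from one molecule and end as one.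

Next come the barriers. The level is ωB97M-V/def2-TZVP on geometries from B3LYP-D3(BJ)/def2-SVP in the gas phase throughout; each barrier is counted from the minimum at the reactant end of the path. And where do the terms beyond the electronic energy come from? The frequencies at B3LYP-D3(BJ)/def2-SVP give the zero-point and thermal terms; the temperature is 298.15 K. How high is each barrier in each of the five kinds of energy? For the first reaction, in kcal/mol: 42.3 in electronic energy, 40.7 with zero-point energy, 40.5 as an enthalpy, 41.1 as a free energy (harmonic, 1 atm), 40.9 as a free energy (low modes after Grimme, 1 M). The second reaction's barrier in kcal/mol: electronic energy 43.0; with zero-point energy 39.8; enthalpy 39.4; free energy (harmonic, 1 atm) 40.4; free energy (low modes after Grimme, 1 M) 40.3.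

What does zero-point energy do to each of them? In the calculation, zero-point energy shifts the second reaction's barrier by -3.2 kcal/mol and the first reaction's by -1.6 kcal/mol; 1.6 kcal/mol lies between the two steps, and the lower one is the second reaction's. What does the step from enthalpy to free energy do? The calculation finds that going from enthalpy to free energy (harmonic, 1 atm) moves the first reaction's barrier by +0.6 kcal/mol and the second's by +1.0 kcal/mol: about the same step in both. Does the change of standard state add anything? From 1 atm to 1 M neither free-energy barrier moves: in each reaction one species becomes one saddle point.

Next come other computed reactions of each kind. For comparison, among the 4,051 computed reactions from one molecule with no hydrogen among the atoms whose bonds form or break the zero-point step has a median of -1.8 kcal/mol and its first and last tenth at -3.3 kcal/mol and -0.8 kcal/mol: the first reaction's, -1.6 kcal/mol, lies between these two tenths. On the other side, -3.2 kcal/mol is the second reaction's zero-point step; the 2,900 computed reactions from one molecule with a hydrogen among the atoms whose bonds form or break have a median of -3.7 kcal/mol, with the first tenth at -5.5 kcal/mol and the last at -2.6 kcal/mol: it lies between the two tenths. Where do the two barriers stand against each other at the two ends of the series? Set side by side, in electronic energy the two barriers lie within 1.0 kcal/mol of each other; in free energy (low modes after Grimme, 1 M) the first reaction's is the higher by 0.6 kcal/mol. How often does a pair of this kind show the same ordering of the zero-point steps? Here the zero-point step is the lower where a hydrogen is among the atoms whose bonds form or break, as in 81 of 100 pairs of this kind.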